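Which bonds change in `C/[N:5]=[C:7](\c1cccc(C#N)c1)[O:9][C:8](C)=O>>C[N:5]([C:7](c1cccc(C#N)c1)=[O:9])[C:8](C)=O`, and what does the barrier of this step come to?

The step drawn here, read from left to right, is a Mumm rearrangement.

Start with the groups around the reacting atoms, as drawn. N5 carries a methyl group and is joined to C7 by a double bond. C7 carries a benzene ring, which has a cyano group at its meta position, and it has a single bond to O9. O9 is the bridge in the reactant, with one single bond to C7 and one to C8. C8 is the carbonyl carbon of an acetyl group, so beyond O9 it bears a methyl group and a doubly bonded oxygen that has no label. N5 has no bond to C8 in the reactant: the two are linked only through the chain of C7 and O9. The molecule is neutral, with no formal charges, and the product is an isomer of it.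

Now the changes. One bond forms, one breaks, and two change their order. N5-C8 forms, a new carbon-nitrogen bond. O9-C8 breaks, so the acetyl group leaves O9 and ends up on N5. C7-O9 rises to a double bond, and C7-N5 drops to a single bond. The benzene ring, its cyano group and the two methyl groups appear unchanged on the two sides.

The product, `C[C:8](=O)[N:5](C)[C:7](=[O:9])c1cccc(C#N)c1`, is an imide: N5 now bears the methyl group and two carbonyl carbons, C7 and C8, and O9 is the carbonyl oxygen on C7.

Gas phase, electronic energies, barriers from the reactant at its lowest located minimum; the geometries come from B3LYP-D3(BJ)/def2-SVP.

The barrier of this step: 22.3 kcal/mol at M06-2X/def2-TZVP; 20.3 kcal/mol at ωB97M-V/def2-TZVP; the move, -2.0 kcal/mol.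

In its class, 110 steps computed alike, the same change comes to -2.6 kcal/mol in the median and to between -2.9 kcal/mol and -2.1 kcal/mol in eight of ten: this step lies over the upper end of that span.

For a next step of this class computed alike: add the class's median to the barrier at M06-2X/def2-TZVP and allow for 0.5 kcal/mol: in eight of ten or more of these steps the sum lay that near the barrier at ωB97M-V/def2-TZVP.

For this step the sum did not come within the allowance: 19.7 kcal/mol, 0.6 kcal/mol from its barrier at ωB97M-V/def2-TZVP; without the median added the miss is 2.0 kcal/mol; this step is one of the 110 steps counted.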